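`C[C:1]1=[C:8](c2ccc(F)cc2)[CH2:11][CH:3]=[CH:7][CH2:9]1`

Start with what sits where. The methyl group is on C1 and the fluorophenyl group on C8, and these two atoms share one ring double bond. The other ring double bond is C7-C3. C11 stands between C8 and C3, C9 between C1 and C7, and both are saturated ring carbons.

The step as drawn: `C[C:1]1=[C:8](c2ccc(F)cc2)[CH2:11][CH:3]=[CH:7][CH2:9]1>>C[c:1]1[c:8](-c2ccc(F)cc2)[cH:11][cH:3][cH:7][cH:9]1.[H][H]`. The step drawn here, read from left to right, is a loss of dihydrogen from a cyclohexa-1,4-diene to an arene. Reading the labels across the arrow, H11 leaves C11 and H9 leaves C9, so H11-H9 forms while H11-C11 and C9-H9 break. Neither the methyl group nor the fluorophenyl group stands on a carbon that loses hydrogen.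

The forecaster reasoned that breaking two carbon-hydrogen bonds at once would be costly, mistaking them for strong ones, though both are doubly allylic and so weak as carbon-hydrogen bonds go. It expected the growing arene to pay back only part of that cost at the transition state. It expected the methyl and fluorophenyl groups to soften that cost slightly. The forecaster argued that a cyclic flow of electrons would couple the two cleavages tightly, so both bonds should change together. The forecaster pictured one transition state with both carbon-hydrogen bonds stretched to a similar degree. That structure should resemble neither end strongly, so it should lie centrally. The path was expected to run in one smooth stage.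

Now the calculation. What follows is electronic energy at B3LYP-D3(BJ)/def2-SVP in the gas phase wherever nothing else is named, with each barrier counted from the minimum at the reactant end of the path. The bond orders are of Wiberg's kind, in the IAO basis.

Where does the transition state lie? The transition state lies at 35% of the stretch of the path in which the bonds change. On its place along the path, the blind forecast that the transition state would be central holds: judged by how far the bond changes have come, the transition state is central.

Now look at H11-H9, H11-C11 and C9-H9: at 35% of the stretch of the path in which the bonds change the electronic energy at B3LYP-D3(BJ)/def2-SVP in the gas phase is 45.3 kcal/mol above the minimum at the reactant end of the path, with H11-H9 at 1.03 Å (bond order 0.43), H11-C11 at 1.50 Å (0.46), C9-H9 at 1.50 Å (0.46). The climb comes out as a 45.3 kcal/mol barrier in electronic energy above the minimum at the reactant end of the path at B3LYP-D3(BJ)/def2-SVP in the gas phase. Beside it stands a 49.2 kcal/mol barrier in electronic energy above the minimum at the reactant end of the path at ωB97M-V/def2-TZVP//B3LYP-D3(BJ)/def2-SVP in the gas phase. The blind forecast of 41.0 kcal/mol for the barrier in electronic energy above the minimum at the reactant end of the path at B3LYP-D3(BJ)/def2-SVP in the gas phase was 4.3 kcal/mol too low.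

Do C9-H9 and H11-C11 move one after the other, or as a pair? Along the path C9-H9 and H11-C11 change together. At the transition state, C9-H9 and H11-C11 are about equally far along. As for the timing of the bonds, the blind forecast that the two bonds would change together along the path is left without a verdict here. The forecast that the path would run in one stage holds: the path runs in one stage.

Then the same three bonds once more, H11-H9, H11-C11 and C9-H9: at 94% of the stretch of the path in which the bonds change the electronic energy at B3LYP-D3(BJ)/def2-SVP in the gas phase is 21.4 kcal/mol above the minimum at the reactant end of the path, with H11-H9 at 0.77 Å (bond order 0.93), H11-C11 at 2.10 Å (0.05), C9-H9 at 2.10 Å (0.05). At 94% of that stretch the path is not yet at its end: the energy there lies 24.0 kcal/mol above the minimum at the product end of the path. The calculation finds a -2.6 kcal/mol reaction energy in electronic energy between the minima at the two ends of the path at B3LYP-D3(BJ)/def2-SVP in the gas phase.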